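A methoxy group sits on a ring carbon of `CO[C@@H:1]1[CH2:8][CH:6]=[N:3]1`, a four-membered ring that holds one nitrogen. That carbon, C1, is bonded to N3 and to the methylene carbon C8, while C6 carries one hydrogen and is joined to C8 and, by the double bond, to N3. The step as drawn is `CO[C@@H:1]1[CH2:8][CH:6]=[N:3]1>>CO/[CH:1]=[N:3]/[CH:6]=[CH2:8]`. The step drawn here, read from left to right, is a four-electron ring opening of a 1-azetine. C8-C1 breaks, C8-C6 rises to a double bond, N3-C1 rises to a double bond and C6-N3 drops to a single bond. So the ring opens to a chain in which N3 links the methoxy-bearing carbon to a vinyl group.

The forecaster reasoned from the parent ring opening as a reference. The forecaster expected the oxygen lone pair on C1 to stabilize positive character developing there and to reduce the barrier. The forecaster thought the ring nitrogen should also help, since a polar imine bond would make the bond to C1 easier to loosen. The forecaster expected a clearly downhill step, since opening the ring and gaining extended conjugation with the oxygen should release energy.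

How high is the saddle point? Barriers are counted from the reactant at its lowest located minimum; unless something else is named they are given in electronic energy, in the gas phase, at ωB97M-V/def2-TZVP//B3LYP-D3(BJ)/def2-SVP. The calculation gives a barrier in electronic energy above the reactant at its lowest located minimum at ωB97M-V/def2-TZVP//B3LYP-D3(BJ)/def2-SVP in the gas phase that comes to 24.7 kcal/mol. Concerning the height of this saddle point, the blind forecast of 27.0 kcal/mol for the barrier in electronic energy above the reactant at its lowest located minimum at ωB97M-V/def2-TZVP//B3LYP-D3(BJ)/def2-SVP in the gas phase was 2.3 kcal/mol too high.

The path of this step starts at a minimum of its own, a second starting point for the count. On this second count the step has a barrier in electronic energy above the minimum at the reactant end of the path at ωB97M-V/def2-TZVP//B3LYP-D3(BJ)/def2-SVP in the gas phase that comes to 23.0 kcal/mol.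

The same geometries can also be given other levels of theory. The barrier in electronic energy above the reactant at its lowest located minimum in the gas phase, always with the saddle point and the minima on both sides as optimised at B3LYP-D3(BJ)/def2-SVP, comes to 21.6 kcal/mol at B3LYP-D3(BJ)/def2-SVP, 25.3 kcal/mol at M06-2X/6-31G(d), 25.4 kcal/mol at ωB97X-D/def2-SVP and 24.7 kcal/mol at ωB97M-V/def2-TZVP. Two of these comparisons can be stated as shifts. Going from B3LYP-D3(BJ)/def2-SVP to M06-2X/6-31G(d)//B3LYP-D3(BJ)/def2-SVP, in electronic energy in the gas phase, raises the barrier, counted from the reactant at its lowest located minimum, by 3.7 kcal/mol. In the same comparison, going from B3LYP-D3(BJ)/def2-SVP to ωB97X-D/def2-SVP//B3LYP-D3(BJ)/def2-SVP, in electronic energy in the gas phase, raises the barrier, counted from the reactant at its lowest located minimum, by 3.8 kcal/mol.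

Continuum models of a solvent come last. Going from the gas phase to a conductor-like polarizable continuum model of acetonitrile at B3LYP-D3(BJ)/def2-SVP, in electronic energy, moves the barrier, counted from the reactant at its lowest located minimum, by 0.5 kcal/mol, which counts as about the same, and going from the gas phase to the SMD (solvation model based on density) continuum model of acetonitrile at B3LYP-D3(BJ)/def2-SVP, in electronic energy, raises the barrier, counted from the reactant at its lowest located minimum, by 1.1 kcal/mol. For the second solvent, going from the gas phase to a conductor-like polarizable continuum model of toluene at B3LYP-D3(BJ)/def2-SVP, in electronic energy, moves the barrier, counted from the reactant at its lowest located minimum, by 0.2 kcal/mol, which counts as about the same, and going from the gas phase to the SMD (solvation model based on density) continuum model of toluene at B3LYP-D3(BJ)/def2-SVP, in electronic energy, moves the barrier, counted from the reactant at its lowest located minimum, by 0.8 kcal/mol, which counts as about the same.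

The step leads to the open chain `C=C/N=C/OC`. Its end point lies at a reaction energy in electronic energy between the minima at the two ends of the path at ωB97M-V/def2-TZVP//B3LYP-D3(BJ)/def2-SVP in the gas phase that comes to -16.1 kcal/mol. The second count of this step has a reaction energy in electronic energy between the separate, relaxed molecules of the two sides at ωB97M-V/def2-TZVP//B3LYP-D3(BJ)/def2-SVP in the gas phase that comes to -15.3 kcal/mol. The blind forecast of -20.0 kcal/mol for the reaction energy in electronic energy between the separate, relaxed molecules of the two sides at ωB97M-V/def2-TZVP//B3LYP-D3(BJ)/def2-SVP in the gas phase was 4.7 kcal/mol too low.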